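At the reactant end of the path, the azide and the alkyne still hold every bond as drawn on the left of the reaction: `N#CC[N:9]=[N+:2]=[N-:7].Fc1cccc([C:1]#[CH:3])c1>>N#CC[n:9]1[n:2][n:7][cH:3][c:1]1-c1cccc(F)c1`. As drawn, from left to right, this step is a 1,3-dipolar cycloaddition of an azide to an alkyne. In the azide, three nitrogens form a chain: N9 carries a methylene group, which in turn carries the cyano group; N2 sits in the middle of the chain with a formal positive charge; N7 stands at its open terminus with a formal negative charge. In the alkyne, C1 and C3 are joined by the triple bond. C1 carries the benzene ring, whose fluorine stands meta to C1, and C3 carries the hydrogen. The drawing on the right joins the two molecules at both ends of these units: N9-C1 forms and N7-C3 forms, so two new bonds close a five-membered ring of N9, N2, N7, C3 and C1. N9-N2, N2-N7 and C1-C3 remain in that ring as ring bonds. C1 ends up bonded to N9 and to the benzene ring, C3 to N7 and to its hydrogen, and the cyano-bearing methylene group stays on N9. No atom leaves, and the product holds every atom of both partners.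

Following these changes along the path takes a convention for energies and one for bonds. The setting, unless another is named: electronic energy, B3LYP-D3(BJ)/def2-SVP, the gas phase, with a barrier measured from the complex of the two partners. Bond orders are Wiberg bond orders in the IAO basis. Along the path, the atoms to look at are N9 with C1 and N7 with C3. 24% into the stretch of the path in which the bonds change, the electronic energy at B3LYP-D3(BJ)/def2-SVP in the gas phase stands at 18.8 kcal/mol above the complex of the two partners; N9-C1 is 2.29 Å long (bond order 0.20), N7-C3 is 2.16 Å long (0.28). Where does the transition state lie? 28% of the stretch of the path in which the bonds change lies before the transition state. How high does the path stand there? The calculation finds a barrier that comes to 19.0 kcal/mol above the complex of the two partners, in electronic energy at B3LYP-D3(BJ)/def2-SVP in the gas phase. Beside it stands a barrier that comes to 23.1 kcal/mol above the complex of the two partners, in electronic energy at ωB97M-V/def2-TZVP//B3LYP-D3(BJ)/def2-SVP in the gas phase. How far have the bond changes come at the transition state? Judged by how far the bond changes have come at the transition state, 22% on average (under 40% early, over 60% late), the transition state is early; the per cent of the stretch says where it lies on the way, which is another measure. The path has a single stage.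

Then the atoms to look at are again N9 with C1 and N7 with C3. 96% into the stretch of the path in which the bonds change, the electronic energy at B3LYP-D3(BJ)/def2-SVP in the gas phase stands at 51.5 kcal/mol below the complex of the two partners; N9-C1 is 1.48 Å long (bond order 1.11), N7-C3 is 1.40 Å long (1.26). At 96% of that stretch the path is not yet at its end: the energy there lies 14.9 kcal/mol above the minimum at the product end of the path. For the whole step, the calculation gives a -66.4 kcal/mol reaction energy between the minima at the two ends of the path, in electronic energy at B3LYP-D3(BJ)/def2-SVP in the gas phase.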